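`CC[C:5]#[N+:6][S-:7].C1CC[C:3](=[O:9])C1`

Two bonds have to be made here, C5-O9 and S7-C3. Also drawn differently on the two sides are C5-N6, a triple bond on the left and a double bond on the right, and O9-C3, a double bond on the left and a single bond on the right. Here is the whole step, with the reacting atoms numbered: `CC[C:5]#[N+:6][S-:7].C1CC[C:3](=[O:9])C1>>CC[C:5]1=[N:6][S:7][C:3]2(CCCC2)[O:9]1`

As drawn, from left to right, this step is a 1,3-dipolar cycloaddition of a nitrile sulfide to a carbonyl group.

Start with the left-hand partner. C5 carries an ethyl group and is joined to N6, and N6 is joined to S7. The drawing puts a formal plus charge on N6 and a formal minus charge on S7. The chain of C5, N6 and S7 has C5 and S7 at its two ends.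

The right-hand partner is a ketone. Its ring holds five carbons. C3 is the carbonyl carbon, O9 is its oxygen, and the two ring neighbours of C3 are methylene groups.

Making the new bonds ties the two ends of the chain to the two ends of the carbonyl group: S7 goes onto C3 and O9 goes onto C5. The product holds two five-membered rings that share one carbon. C3 is that shared carbon, with O9 and S7 on it. C5 keeps its ethyl group and has a double bond to N6.

So much can be read from the drawing. It leaves open where the top of the climb lies and what its height is, and for that a calculation is needed. The setting, unless another is named: electronic energy, B3LYP-D3(BJ)/def2-SVP, the gas phase, with a barrier measured from the complex of the two partners. The charges are IAO charges and the bond orders are of Wiberg's kind, in the IAO basis.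

Where does the transition state lie? The transition state is reached at 46% of the stretch of the path in which the bonds change. Judged by how far the bond changes have come at the transition state, 36% on average (under 40% early, over 60% late), the transition state is early; the per cent of the stretch says where it lies on the way, which is another measure.

How long are C5-O9 and S7-C3 at that top? 46% into the stretch of the path in which the bonds change, the electronic energy at B3LYP-D3(BJ)/def2-SVP in the gas phase stands at 15.9 kcal/mol above the complex of the two partners; C5-O9 is 1.91 Å long (bond order 0.34), S7-C3 is 2.57 Å long (0.36).

How high is the climb? The calculation arrives at a barrier that comes to 15.9 kcal/mol above the complex of the two partners, in electronic energy at B3LYP-D3(BJ)/def2-SVP in the gas phase. Right beside that comes a barrier that comes to 16.9 kcal/mol above the complex of the two partners, in electronic energy at ωB97M-V/def2-TZVP//B3LYP-D3(BJ)/def2-SVP in the gas phase.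

Along the path the bonds change in one stage.

Past the transition state, the atoms to look at again are C5, O9, S7 and C3. 74% into the stretch of the path in which the bonds change, the electronic energy at B3LYP-D3(BJ)/def2-SVP in the gas phase stands at 3.4 kcal/mol above the complex of the two partners; C5-O9 is 1.54 Å long (bond order 0.81), S7-C3 is 2.36 Å long (0.67). From the point at 74% of that stretch the energy has 20.9 kcal/mol yet to fall to the minimum at the product end of the path. The calculation gives the step a -17.5 kcal/mol reaction energy between the minima at the two ends of the path, in electronic energy at B3LYP-D3(BJ)/def2-SVP in the gas phase. On the same geometries the more reliable ωB97M-V/def2-TZVP gives this step a reaction energy of -25.6 kcal/mol.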